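Start with what you can read off the drawing: `N#CC[N:8]=[N+:4]=[N-:1].CCO[C:5]1=[CH:3]CCC1>>CCO[C@:5]12CCC[C@H:3]1[N:1]=[N:4][N:8]2CC#N`. Look at the groups on the reacting atoms. In the first molecule, N8 carries the cyanomethyl group, N4 is the middle nitrogen with the positive formal charge, and N1 is the terminal nitrogen with the negative one. In the second, C5 carries the ethoxy group and is double-bonded to C3, which carries one hydrogen, and both atoms belong to a five-membered carbon ring. Which bonds must form? Two of them, N8-C5 and N1-C3. C5-C3 drops to a single bond, and so does N8-N4.

As drawn, from left to right, this step is a 1,3-dipolar cycloaddition of an azide to an alkene.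

You now have a saddle point, optimised at B3LYP-D3(BJ)/def2-SVP together with the minima on both sides, and there the reacting atoms form a ring of five atoms. Every other level is a single point on those geometries. How high is the barrier at each level, and how far apart do the numbers lie?

Unless something else is named, an energy here is an electronic energy at B3LYP-D3(BJ)/def2-SVP in the gas phase and a barrier is counted from the separated molecules. On that footing, the step faces a barrier that comes to 7.0 kcal/mol in electronic energy above the separated molecules at B3LYP-D3(BJ)/def2-SVP in the gas phase. What happens when you swap the basis set? One single point brings a barrier that comes to 5.4 kcal/mol in electronic energy above the separated molecules at B3LYP-D3(BJ)/6-31G(d)//B3LYP-D3(BJ)/def2-SVP in the gas phase. Another brings a barrier that comes to 11.7 kcal/mol in electronic energy above the separated molecules at B3LYP-D3(BJ)/def2-TZVP//B3LYP-D3(BJ)/def2-SVP in the gas phase. And the two levels with other functionals? The first of them brings a barrier that comes to 18.0 kcal/mol in electronic energy above the separated molecules at M06-2X/def2-TZVP//B3LYP-D3(BJ)/def2-SVP in the gas phase. The second brings a barrier that comes to 16.4 kcal/mol in electronic energy above the separated molecules at ωB97X-D/def2-TZVP//B3LYP-D3(BJ)/def2-SVP in the gas phase.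

Now the reaction energies. The step as drawn comes out with a -34.3 kcal/mol reaction energy in electronic energy between the separate, relaxed molecules of the two sides at B3LYP-D3(BJ)/def2-SVP in the gas phase. The two basis-set swaps bring a -35.5 kcal/mol reaction energy in electronic energy between the separate, relaxed molecules of the two sides at B3LYP-D3(BJ)/6-31G(d)//B3LYP-D3(BJ)/def2-SVP in the gas phase and a -26.3 kcal/mol reaction energy in electronic energy between the separate, relaxed molecules of the two sides at B3LYP-D3(BJ)/def2-TZVP//B3LYP-D3(BJ)/def2-SVP in the gas phase. The remaining two levels bring a -32.6 kcal/mol reaction energy in electronic energy between the separate, relaxed molecules of the two sides at M06-2X/def2-TZVP//B3LYP-D3(BJ)/def2-SVP in the gas phase and a -33.1 kcal/mol reaction energy in electronic energy between the separate, relaxed molecules of the two sides at ωB97X-D/def2-TZVP//B3LYP-D3(BJ)/def2-SVP in the gas phase.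

So how large is each shift in the barrier? Take them in the same order. Set against B3LYP-D3(BJ)/def2-SVP, B3LYP-D3(BJ)/6-31G(d)//B3LYP-D3(BJ)/def2-SVP lowers the barrier, counted from the separated molecules, by 1.6 kcal/mol; both barriers are in electronic energy in the gas phase. Next, set against B3LYP-D3(BJ)/def2-SVP, B3LYP-D3(BJ)/def2-TZVP//B3LYP-D3(BJ)/def2-SVP raises the barrier, counted from the separated molecules, by 4.7 kcal/mol; both barriers are in electronic energy in the gas phase. Then, set against B3LYP-D3(BJ)/def2-SVP, M06-2X/def2-TZVP//B3LYP-D3(BJ)/def2-SVP raises the barrier, counted from the separated molecules, by 11.0 kcal/mol; both barriers are in electronic energy in the gas phase. Finally, set against B3LYP-D3(BJ)/def2-SVP, ωB97X-D/def2-TZVP//B3LYP-D3(BJ)/def2-SVP raises the barrier, counted from the separated molecules, by 9.4 kcal/mol; both barriers are in electronic energy in the gas phase.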